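The bonds to be made and broken in `COC(=O)[N+:3](=[O:8])[O-:5].CO[CH:6]=[CH2:9]>>COC(=O)[N:3]1[O:8][CH2:9][C@H:6](OC)[O:5]1` can be read off the labels. Two bonds form, O8-C9 and O5-C6. No bond is lost outright in the drawing: O8-N3 drops to a single bond, and C9-C6 drops to a single bond. N3-O5 is drawn as a single bond on both sides of the arrow.

In one partner, N3 carries three substituents: O8 by a double bond, O5 by a single bond, and the carbonyl carbon of the methyl ester group. N3 bears a formal positive charge and O5 a formal negative charge, so this partner is neutral overall. The other partner has a double bond between C6 and C9. C6 carries one hydrogen and a methoxy group, and C9 is a methylene end with two hydrogens.

O8 is joined to the methylene end C9, and O5 is joined to C6, the carbon with the methoxy group. O8 and O5 both stand on N3, and C9 and C6 are neighbours, so a ring closes. The product ring has five atoms, N3, O8, C9, C6 and O5: three from one partner and two from the other. No atom leaves and no hydrogen moves, so every atom of both partners ends up in the one product.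

The product bears no formal charges. N3 has three single bonds, to O8, O5 and the ester carbon. C6 now holds four different substituents, namely hydrogen, the methoxy group, O5 and C9, and is drawn with one configuration. The ester and methoxy groups pass through the step unchanged. Both new bonds belong to the same step, which runs over one saddle point. There the reacting atoms form a ring of five atoms, and the shape is exo.

No structure was relaxed in a solvent: each number there rests on single points at the gas-phase geometries and is set against the gas phase; energies are electronic, at B3LYP-D3(BJ)/def2-SVP, the barrier counted from the complex of the two partners; 0.5 kcal/mol or less counts as about the same. The calculation gives the addition a barrier of 26.2 kcal/mol in the gas phase. With the conductor-like model, acetonitrile lowers the barrier by 2.2 kcal/mol; toluene lowers it by 1.2 kcal/mol. With SMD, acetonitrile lowers the barrier by 2.2 kcal/mol; toluene lowers it by 1.1 kcal/mol. For each solvent the two continuum models, the conductor-like one and SMD, give barriers within 0.5 kcal/mol of each other. Charges are IAO charges. The labelled atoms are N3 with its two oxygens O5 and O8 in one partner and the doubly bonded carbons C6 and C9 in the other; at them O8-C9 and O5-C6 form, and O8-N3 and C9-C6 each drop to a single bond. At the transition state the labelled atoms bear 0.22 e less charge, signs aside, than at the reactant end of the path. In every 100 of the 7,221 steps computed alike whose labelled atoms bear over 0.10 e less charge, signs aside, at the transition state, acetonitrile in the conductor-like model lowers the barrier in 31, raises it in 32 and leaves it about the same in 37: this step belongs to the 31 with the lower barrier; in SMD acetonitrile lowers this step's barrier.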